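`COC[N:9]=[N+:2]=[N-:7].c1coc(C[C:1]#[CH:5])n1>>COC[n:9]1[n:2][n:7][c:1](Cc2ncco2)[cH:5]1`

`C=CC[N:9]=[N+:2]=[N-:7].c1coc(C[C:1]#[CH:5])n1>>C=CC[n:9]1[n:2][n:7][c:1](Cc2ncco2)[cH:5]1`

The two reactions drawn here belong to one class: read from left to right, each is a 1,3-dipolar cycloaddition of an azide to an alkyne.

Same alkyne in both reactions: a terminal triple bond C5-C1, with a hydrogen on C5 and, on C1, a methylene that links to the oxazole ring at the carbon between its oxygen and nitrogen. The oxazole ring stays untouched as drawn. Same azide chain too: N9 carries the group, N2 is the central nitrogen, N7 the terminal one. In the methoxymethyl member and in the allyl member alike, two bonds form, N9-C5 and N7-C1, and no bond is drawn as breaking. The one change is the group on N9: a methylene carrying a methoxy oxygen in the methoxymethyl member, a methylene carrying a vinyl end in the allyl member. That group sits directly on N9, an atom that gains a bond; the oxygen or the carbon-carbon double bond lies beyond the methylene. Each product is a triazole, a ring of five atoms: three nitrogens in a row, N9, N2 and N7, then two carbons, C1 and C5. N9 keeps the changed group, C5 keeps its hydrogen, and C1 keeps the methylene to the oxazole.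

A gap is called only where it is larger than 1.0 kcal/mol; both levels use one set of geometries, optimised at B3LYP-D3(BJ)/def2-SVP; the kind of energy and the medium stay the same throughout: electronic energy, in the gas phase; the two barriers have the same kind of zero: the separated molecules.

The methoxymethyl member comes to a barrier of 13.2 kcal/mol at B3LYP-D3(BJ)/def2-SVP, the allyl member to one of 12.0 kcal/mol; the allyl member's is the lower by 1.2 kcal/mol.

At B3LYP-D3(BJ)/def2-TZVP, the methoxymethyl member has a barrier of 17.0 kcal/mol and the allyl member one of 17.2 kcal/mol; with 0.2 kcal/mol between the two, the barriers are too close to call.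

The methoxymethyl member's barrier moves by +3.8 kcal/mol from B3LYP-D3(BJ)/def2-SVP to B3LYP-D3(BJ)/def2-TZVP, the allyl member's by +5.2 kcal/mol: the gap (the allyl member's barrier less the methoxymethyl member's) goes from -1.2 kcal/mol to +0.2 kcal/mol and so moves by 1.4 kcal/mol.

For the 420 pairs counted in this class, which 327 reactions make up, by size, the median move is 3.9 kcal/mol for a barrier and 0.3 kcal/mol for a gap, and eight gaps of ten move by 0.7 kcal/mol or less; where the gap is called at B3LYP-D3(BJ)/def2-SVP, in 226 pairs, the order holds at B3LYP-D3(BJ)/def2-TZVP in 183, turns in 1 and is too close to call in 42; this pair is one of those counted.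

If a further pair of this class is in question, carry the gap over from B3LYP-D3(BJ)/def2-SVP to B3LYP-D3(BJ)/def2-TZVP unchanged and allow 0.7 kcal/mol, which covers eight cases of ten; the barriers themselves move at least twice as far: 3.9 kcal/mol in the median against 0.3 kcal/mol; how true either level is lies outside these numbers.

This pair's gap moves by 1.4 kcal/mol, beyond the allowance of 0.7 kcal/mol; the order of the two is called at B3LYP-D3(BJ)/def2-SVP and too close to call at B3LYP-D3(BJ)/def2-TZVP.

How often such an estimate holds was counted on some computed cases of the class; for further cases it may hold less often.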